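In the nitrone `C/[N+:7]([O-:6])=[CH:2]/c1cccc(Cl)c1`, C2 carries one hydrogen and a meta-chlorophenyl ring and is doubly bonded to N7. N7 carries a methyl group and O6. As drawn, N7 bears the formal positive charge and O6 the formal negative charge, so the three atoms C2, N7 and O6 form the reacting unit of this molecule. The chlorine sits on the aromatic ring, at the meta position relative to the ring carbon attached to C2. The partner is propyne, `C[C:9]#[CH:4]`, whose triple bond joins C4 and C9. C4 is the terminal carbon and carries one hydrogen; C9 is the internal carbon and carries a methyl group.

The two molecules join at both ends of the three-atom unit in one step. C2 bonds to the hydrogen-bearing alkyne carbon as C2-C4 forms, and O6 bonds to the methyl-bearing alkyne carbon as O6-C9 forms. In the same step, C2-N7 drops to a single bond and C4-C9 drops from a triple to a double bond. At the transition state the reacting atoms form a ring of five atoms.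

The product, `C[N:7]1[O:6][C:9](C)=[CH:4][C@H:2]1c1cccc(Cl)c1`, is a neutral five-membered ring that runs through N7, O6, C9, C4 and C2, with nitrogen and oxygen side by side. Each group stays on its original atom. The methyl group on N7 now sits on a ring nitrogen flanked by O6 and C2. The methyl group from propyne sits on C9, which is doubly bonded to C4 and singly bonded to the ring oxygen. C4 keeps its hydrogen. C2 keeps its hydrogen and the meta-chlorophenyl ring, and it is the one stereocentre of the product, drawn as a single enantiomer.

For this reaction's class there is a card, counted over 34 reactions that we computed ourselves; as drawn, each is a 1,3-dipolar cycloaddition of a nitrone to an alkyne, and each has a path that joins its two ends; all of them are computed here along the path that bonds the substituted carbon of the alkyne to the oxygen end of the dipole, and vary in the group on the nitrone's carbon and in the group on the triple bond. A barrier counts from the separated molecules; all energies are electronic, at ωB97M-V/def2-TZVP//B3LYP-D3(BJ)/def2-SVP in the gas phase. On the card the middle eight tenths of the barriers run from 8.3 kcal/mol to 14.9 kcal/mol, around a median of 10.7 kcal/mol. The card's test on itself: each member is left out in turn and given the median of the others; the mean absolute error is 1.8 kcal/mol, and 65% of the estimates lie within two kcal/mol. For this reaction the estimate, the median of the other members, is 10.7 kcal/mol. The barrier from the calculation itself is 15.5 kcal/mol. Against the card's middle eight tenths this barrier lies over the span's upper end. The estimate is 4.8 kcal/mol too low; this miss is larger than the card's mean error, 1.8 kcal/mol. At the saddle point, C2-C4: between 2.05 Å and 2.23 Å in eight of ten of the card's reactions, 2.17 Å by the card's estimate, 2.17 Å in the calculation; O6-C9: between 2.03 Å and 2.27 Å in eight of ten of the card's reactions, 2.11 Å by the card's estimate, 2.11 Å in the calculation. Judged by how far the bond changes have come, the transition state is early.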